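Let us start with what stands on the board for both paths. We have one azide, `N#CC[N:2]=[N+:5]=[N-:3]`, and one alkene, `C[Se][CH:9]=[CH2:4]`, and these are the same two molecules whichever way we go. In the azide, N2 carries the cyanomethyl group, N5 is the middle nitrogen and N3 is the terminal one. In the alkene, C9 carries the methylseleno group and C4 is the methylene end. The two ends of the nitrogen chain each take one carbon of the alkene, so a ring of five atoms closes, three nitrogens and two carbons. Whichever way the ring closes, C4-C9 drops to a single bond and N2-N5 drops to a single bond.

What is open is the pairing. N2 and N3 each need a carbon, C4 and C9 each need a nitrogen, and there are two ways to match them. On the path we call substituted carbon at terminal nitrogen, N2-C4 forms and N3-C9 forms: `N#CC[N:2]=[N+:5]=[N-:3].C[Se][CH:9]=[CH2:4]>>C[Se][C@@H:9]1[N:3]=[N:5][N:2](CC#N)[CH2:4]1`, with the product `C[Se][C@H:9]1[CH2:4][N:2](CC#N)[N:5]=[N:3]1`. On the path we call substituted carbon at substituted nitrogen, N2-C9 forms and N3-C4 forms: `N#CC[N:2]=[N+:5]=[N-:3].C[Se][CH:9]=[CH2:4]>>C[Se][C@H:9]1[N:2](CC#N)[N:5]=[N:3][CH2:4]1`, with the product `C[Se][C@@H:9]1[CH2:4][N:3]=[N:5][N:2]1CC#N`. In the one ring, the carbon with selenium on it is bonded to N3 and C4. In the other ring, it is bonded to N2, the nitrogen with the cyanomethyl group, and to C4.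

So we write up our questions. How long are the new bonds at each transition state? How high is each barrier, counted from the same two molecules? And what differs between the two saddle points?

We take the pairing with N3-C9 up to its saddle point. How long are the two new bonds there? N2-C4 at the transition state of the substituted carbon at terminal nitrogen path, 2.12 Å, is shorter than N3-C9, 2.21 Å. To speak of progress along these bonds, we note that the bond orders are of Wiberg's kind, in the IAO basis, at B3LYP-D3(BJ)/def2-SVP. On average the two forming bonds stand at 34% of their change in bond order at the transition state of the substituted carbon at terminal nitrogen path.

Now we swap the carbons and go up the other path, with N2-C9 and N3-C4 as the new bonds. Here N3-C4 at the transition state of the substituted carbon at substituted nitrogen path, 2.09 Å, is shorter than N2-C9, 2.24 Å. On average the two forming bonds stand at 34% of their change in bond order at the transition state of the substituted carbon at substituted nitrogen path.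

Next come the heights of the two saddle points. For the energies, the level is ωB97M-V/def2-TZVP//B3LYP-D3(BJ)/def2-SVP in the gas phase and the energies are given in electronic energy, unless something else is named; a barrier is counted from the separated molecules. Side by side, from the substituted carbon at terminal nitrogen path to the substituted carbon at substituted nitrogen path the barrier in electronic energy above the separated molecules at ωB97M-V/def2-TZVP//B3LYP-D3(BJ)/def2-SVP in the gas phase goes down by 2.4 kcal/mol, from 19.7 kcal/mol to 17.3 kcal/mol. The substituted carbon at substituted nitrogen path is favoured over the substituted carbon at terminal nitrogen path, of the paths computed.

What sets the two saddle points apart? We begin with the progress of the forming bonds. The mean share of their change in bond order that the two forming bonds have made at the transition state of the substituted carbon at terminal nitrogen path, 34%, and that at the transition state of the substituted carbon at substituted nitrogen path, 34%, are about the same. Then we turn to the balance inside each pair of new bonds. The synchronicity at the transition state of the substituted carbon at substituted nitrogen path, 0.83, is smaller than that at the transition state of the substituted carbon at terminal nitrogen path, 0.97, and at the transition state of the substituted carbon at terminal nitrogen path, N2-C4 and N3-C9 are about equally far along. Where do the saddle points stand on the way from the two molecules to the ring? The transition state is early in both paths.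

What of the two rings at the end of each path? The reaction energy in electronic energy between the separate, relaxed molecules of the two sides at ωB97M-V/def2-TZVP//B3LYP-D3(BJ)/def2-SVP in the gas phase on the substituted carbon at terminal nitrogen path, -33.1 kcal/mol, and that on the substituted carbon at substituted nitrogen path, -33.7 kcal/mol, are about the same. Last on the board stand the two barriers at the level of the geometries, where the barrier in electronic energy above the separated molecules at B3LYP-D3(BJ)/def2-SVP in the gas phase on the substituted carbon at substituted nitrogen path, 10.2 kcal/mol, is lower than that on the substituted carbon at terminal nitrogen path, 13.7 kcal/mol.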